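`C[S:9]Cc1ccc(C#N)cc1.FC(F)(F)[C:1](=[O:6])[O:2][OH:7]`

Sulfur S9 carries a methyl group and a methylene group, and the methylene group links it to a benzene ring with a cyano group para to that link. O7 carries H7 and is bonded to O2. O2 is bonded to C1, which also bears the doubly bonded O6 and a trifluoromethyl group. The step as drawn is `C[S:9]Cc1ccc(C#N)cc1.FC(F)(F)[C:1](=[O:6])[O:2][OH:7]>>C[S@:9](Cc1ccc(C#N)cc1)=[O:7].FC(F)(F)[C:1]([OH:6])=[O:2]`. The step drawn here, read from left to right, is an oxidation of a sulfide or thiophene at sulfur by a peracid. The barrier is computed for the neutral sulfide and the neutral peracid in the gas phase, so it gives no rate, and this step alone does not show how a sulfide compares with its sulfoxide. Four bonds are drawn to change: S9-O7 and H7-O6 form, while O7-H7 and O7-O2 break. In the acid, O2-C1 rises to a double bond and C1-O6 drops to a single bond.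

From the structures one would expect S9 to attack O7 as a nucleophile and to push out O2 as the leaving group. The forecaster reasoned that the trifluoromethyl group on C1 would make O2 an excellent leaving group and lower the barrier. The cyano group was expected to make S9 a little less nucleophilic. The forecaster concluded that the barrier above the complex would be low. The forecaster argued that a soft sulfur and a weak peroxide bond should bring an early transition state. S9-O7 and O7-O2 should advance in step. The forecaster expected the shift of H7 from O7 to O6 to come only once the oxygen had left the peroxide. The path would then have one transition state but would run in two stages: oxygen transfer, then proton relocation.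

In what follows, energies are given in electronic energy at B3LYP-D3(BJ)/def2-SVP in the gas phase and a barrier is counted from the complex of the two partners, unless something else is named. Throughout, by bond order is meant the Wiberg bond order in the IAO basis, by charge the IAO charge. Around O7, once 3% of the stretch of the path in which the bonds change lies behind, the electronic energy at B3LYP-D3(BJ)/def2-SVP in the gas phase has come to 6.6 kcal/mol above the complex of the two partners; S9-O7 measures 2.50 Å (bond order 0.14), H7-O6 measures 1.89 Å (0.06), O7-H7 measures 0.99 Å (0.77), O7-O2 measures 1.54 Å (0.82).

Where does the transition state lie? The transition state is reached at 22% of the stretch of the path in which the bonds change. Concerning the position of this saddle point, the blind forecast that the transition state would be early holds: at the transition state the four forming and breaking bonds stand, on average, at 18% of their change in bond order; under 40% counts as early and over 60% as late, so it is early; the per cent of the stretch measures something else, the place on the way.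

How high is the transition state? A second calculation arrives at a 16.0 kcal/mol barrier at ωB97M-V/def2-TZVP//B3LYP-D3(BJ)/def2-SVP in the gas phase, in electronic energy, above the complex of the two partners. Along the path itself the climb comes to an 8.6 kcal/mol barrier at B3LYP-D3(BJ)/def2-SVP in the gas phase, in electronic energy, above the complex of the two partners. The blind forecast of 12.0 kcal/mol for the barrier in electronic energy above the complex of the two partners at B3LYP-D3(BJ)/def2-SVP in the gas phase proved 3.4 kcal/mol too high.

Do the bonds change together or one after the other? Along the path O7-O2 changes before O7-H7, and along the path O7-H7 lags behind S9-O7. For H7, along the path H7-O6 and O7-H7 change together. For the pair S9-O7 and O7-O2, the blind forecast that the two bonds would change together along the path is left without a verdict here. The forecast that the path would run in two stages does not hold: the path runs in one stage.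

Then, at O7 and H7, once 76% of the stretch of the path in which the bonds change lies behind, the electronic energy at B3LYP-D3(BJ)/def2-SVP in the gas phase has come to 8.6 kcal/mol below the complex of the two partners; S9-O7 measures 1.65 Å (bond order 0.95), H7-O6 measures 1.69 Å (0.19), O7-H7 measures 1.06 Å (0.65), O7-O2 measures 2.30 Å (0.05). At 76% of that stretch the path is not yet at its end: the energy there lies 40.9 kcal/mol above the minimum at the product end of the path. The step has a -49.5 kcal/mol reaction energy at B3LYP-D3(BJ)/def2-SVP in the gas phase, in electronic energy, between the minima at the two ends of the path. Oxidised sulfur needs a larger basis than def2-SVP. For steps of this kind the more reliable ωB97M-V/def2-TZVP puts the reaction energy about 10 kcal/mol lower than B3LYP-D3(BJ)/def2-SVP does, which would make it about -60 kcal/mol for this step.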